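`COC(=O)C[C:9]#[N+:3][CH-:1][C:5](OC)=[CH2:8]`

At one end of the reacting chain stands C9, triply bonded to the positively charged N3 and carrying a methylene group that bears the ester group. N3 is bonded to C1, a carbon with a formal negative charge and one hydrogen. C1 is joined to C5, which bears the methoxy group and is double-bonded to C8, a methylene end. The reaction as drawn is `COC(=O)C[C:9]#[N+:3][CH-:1][C:5](OC)=[CH2:8]>>COC(=O)C[C:9]1=[N:3][CH:1]=[C:5](OC)[CH2:8]1`. The step drawn here, read from left to right, is a 1,5-electrocyclisation of a C-vinyl nitrile ylide.

Reading the two sides against each other gives the changes in the drawing. The new bond C9-C8 forms between the two ends of the chain. The drawn product holds a five-membered ring made of C9, N3, C1, C5 and C8, and it carries no formal charges. C1-C5 rises to a double bond, and C5-C8 drops to a single bond. The carbon-nitrogen link at C9 is drawn triple on the left and double on the right. The ester group and the methoxy group keep their drawn bonds. Two questions stand open. How high is the barrier to closing C9-C8? And how far does that number differ from one level of theory to another?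

The saddle point and the minima on both sides were optimised at B3LYP-D3(BJ)/def2-SVP, the geometry's own level; each other level named below is a single point on those geometries. The setting, unless another is named: electronic energy, B3LYP-D3(BJ)/def2-SVP, the gas phase, with a barrier measured from the reactant at its lowest located minimum.

Start with what each change of level does to the barrier. Two of the levels keep the functional of the geometry and change the basis set. Taking one of them, from B3LYP-D3(BJ)/def2-SVP to B3LYP-D3(BJ)/6-31G(d)//B3LYP-D3(BJ)/def2-SVP the barrier, counted from the reactant at its lowest located minimum, moves by 1.0 kcal/mol: the two values count as about the same; both barriers are in electronic energy in the gas phase. Taking the other, from B3LYP-D3(BJ)/def2-SVP to B3LYP-D3(BJ)/def2-TZVP//B3LYP-D3(BJ)/def2-SVP the barrier, counted from the reactant at its lowest located minimum, moves by 0.1 kcal/mol: the two values count as about the same; both barriers are in electronic energy in the gas phase. Two further levels change the functional, one on the same basis set and one on another basis set. On the same basis set, from B3LYP-D3(BJ)/def2-SVP to PBE0-D3(BJ)/def2-SVP//B3LYP-D3(BJ)/def2-SVP the barrier, counted from the reactant at its lowest located minimum, moves by 0.7 kcal/mol: the two values count as about the same; both barriers are in electronic energy in the gas phase. With the basis set changed as well, from B3LYP-D3(BJ)/def2-SVP to ωB97X-D/6-311+G(d,p)//B3LYP-D3(BJ)/def2-SVP the barrier, counted from the reactant at its lowest located minimum, moves by 0.1 kcal/mol: the two values count as about the same; both barriers are in electronic energy in the gas phase. Now the barriers themselves, in the same order of levels. Level after level on the same structures (the saddle point and the minima on both sides, from B3LYP-D3(BJ)/def2-SVP), the barrier in electronic energy above the reactant at its lowest located minimum in the gas phase reads 13.1 kcal/mol at B3LYP-D3(BJ)/def2-SVP, 12.1 kcal/mol at B3LYP-D3(BJ)/6-31G(d), 13.2 kcal/mol at B3LYP-D3(BJ)/def2-TZVP, 12.4 kcal/mol at PBE0-D3(BJ)/def2-SVP and 13.0 kcal/mol at ωB97X-D/6-311+G(d,p).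

The two minima also stand apart by an energy of their own, taken here in the same order of levels. Ring closure comes with a -41.5 kcal/mol reaction energy at B3LYP-D3(BJ)/def2-SVP in the gas phase, in electronic energy, between the reactant and the product, each at its lowest located minimum. The same step carries a -43.3 kcal/mol reaction energy at B3LYP-D3(BJ)/6-31G(d)//B3LYP-D3(BJ)/def2-SVP in the gas phase, in electronic energy, between the reactant and the product, each at its lowest located minimum. A single point at the next level returns a -39.6 kcal/mol reaction energy at B3LYP-D3(BJ)/def2-TZVP//B3LYP-D3(BJ)/def2-SVP in the gas phase, in electronic energy, between the reactant and the product, each at its lowest located minimum. Next stands a -48.6 kcal/mol reaction energy at PBE0-D3(BJ)/def2-SVP//B3LYP-D3(BJ)/def2-SVP in the gas phase, in electronic energy, between the reactant and the product, each at its lowest located minimum. The series closes with a -48.2 kcal/mol reaction energy at ωB97X-D/6-311+G(d,p)//B3LYP-D3(BJ)/def2-SVP in the gas phase, in electronic energy, between the reactant and the product, each at its lowest located minimum.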